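`CC(C)/[CH:1]=[S+:7]/[O-:4].CC(C)O[CH:6]=[CH2:3]>>CC(C)O[C@H:6]1[O:4][S:7][C@H:1](C(C)C)[CH2:3]1`

`CC(C)/[CH:1]=[S+:7]/[O-:4].CN(C)C(=O)[CH:6]=[CH2:3]>>CC(C)[C@H:1]1[S:7][O:4][C@H:6](C(=O)N(C)C)[CH2:3]1`

The two reactions shown share their class: either one, taken from left to right as drawn, is a 1,3-dipolar cycloaddition of a sulfine (a thiocarbonyl oxide) to an alkene.

Both the isopropoxy member and the dimethylcarbamoyl member start from the same sulfine: an isopropyl group on C1, C1 double-bonded to S7, and S7 carrying O4, with S7 drawn with the plus charge and O4 with the minus charge. The left-hand side of each reaction also holds an alkene, with a methylene end at C3 double-bonded to C6. The right-hand side of each holds one neutral molecule, a ring of five atoms running C1, S7, O4, C6, C3 and back to C1. Two bonds form, the same in both members: C1-C3 and O4-C6. C1-S7 drops to a single bond, and C3-C6 drops to a single bond. The drawn charges on S7 and O4 are gone. No pair of atoms bonded on the left-hand side is unbonded on the right-hand side.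

The one group that is changed stands on C6, an atom whose bonds change. In the isopropoxy member it is the isopropoxy group, attached to C6 through its oxygen; in the dimethylcarbamoyl member it is the dimethylcarbamoyl group, attached to C6 through its carbonyl carbon. On the left-hand side that group is on a carbon of the alkene double bond; on the right-hand side it is on the ring carbon bonded to O4 and C3.

At neither level is a structure relaxed again: reactants and products stand as optimised at B3LYP-D3(BJ)/def2-SVP; the reaction energies compared are electronic ones, for the gas phase; either member's reaction energy is a difference between the separate, relaxed molecules of the two sides: right-hand side less left-hand side; lower means further towards the negative; at 1.0 kcal/mol or less apart, two reaction energies are too close to call.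

The isopropoxy member has a reaction energy of -42.8 kcal/mol at B3LYP/def2-SVP, the dimethylcarbamoyl member one of -38.3 kcal/mol, so that the isopropoxy member lies 4.5 kcal/mol lower.

The reaction energies at B3LYP-D3(BJ)/def2-SVP are -50.4 kcal/mol (the isopropoxy member) and -47.5 kcal/mol (the dimethylcarbamoyl member); the difference comes to 2.9 kcal/mol, and the lower value belongs to the isopropoxy member.

Subtracting the isopropoxy member's reaction energy from the dimethylcarbamoyl member's gives the energy of a formal exchange: the dimethylcarbamoyl member's reaction forwards, the isopropoxy member's backwards.

Between B3LYP/def2-SVP and B3LYP-D3(BJ)/def2-SVP the shifts in reaction energy are -7.6 kcal/mol for the isopropoxy member, -9.2 kcal/mol for the dimethylcarbamoyl member; the difference was +4.5 kcal/mol and becomes +2.9 kcal/mol: a change of 1.6 kcal/mol.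

Within the class (480 counted pairs from 376 reactions), one reaction energy shifts by 9.4 kcal/mol and a pair's difference by 0.5 kcal/mol (median sizes); in eight pairs out of ten the difference changes by 1.2 kcal/mol at most; for the 372 pairs that can be ranked at B3LYP/def2-SVP, the ranking at B3LYP-D3(BJ)/def2-SVP is the same in 347, reversed in none and too close to call in 25; that count includes this pair.

If the pair is a new one of this class, carry the difference at B3LYP/def2-SVP over unchanged; eight times out of ten the difference at B3LYP-D3(BJ)/def2-SVP lies within 1.2 kcal/mol of that; in 347 of the 372 ranked pairs the lower member stays the same; for a single reaction energy the median shift is 9.4 kcal/mol, two times the difference's 0.5 kcal/mol or more; the counts compare one setting with the other and give no verdict on either level.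

Held against that rule, this pair's difference changes by 1.6 kcal/mol, outside the rule's 1.2 kcal/mol; the isopropoxy member stays the lower member, at B3LYP/def2-SVP and at B3LYP-D3(BJ)/def2-SVP.

How often such an estimate holds was counted on some computed cases of the class; for further cases it may hold less often.

Oxidised sulfur needs a larger basis than def2-SVP. With the geometries unchanged, a better level, ωB97M-V/def2-TZVP, gives reaction energies of -41.4 kcal/mol for the isopropoxy member and -38.2 kcal/mol for the dimethylcarbamoyl member.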